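At the reactant end of the path the chain is open, and the step under discussion is `C/[CH:6]=[CH:9]/[N-:8][N+:2]#[C:5]c1ccc(C#N)cc1>>C[C@H:6]1[CH:9]=[N:8][N:2]=[C:5]1c1ccc(C#N)cc1`. Reading along the left-hand side, a methyl group stands on C6, C6 is double-bonded to C9, C9 is bonded to N8, N8 to N2, and N2 is triple-bonded to C5, which bears a benzene ring with a cyano group para to it. N8 carries the formal negative charge and N2 the formal positive charge. The step drawn here, read from left to right, is a 1,5-electrocyclisation of an N-vinyl nitrile imine.

On the right-hand side the chain has closed, and the ring of the drawn product has five members. C5-C6 is the new bond, and it closes that ring; C6 then holds the methyl group, a hydrogen and two ring bonds. N8-C9 rises to a double bond and C9-C6 drops to a single bond, while C5-N2, triple on the left, stands double on the right. Both formal charges are gone from the drawing on the right.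

Three matters remain open for the calculation to settle: the place of the transition state, the height of the barrier, and the state of C5-C6 along the way. For everything that comes next, the setting, unless another is named: electronic energy, B3LYP-D3(BJ)/def2-SVP, the gas phase, with a barrier measured from the minimum at the reactant end of the path. Throughout, by bond order is meant the Wiberg bond order in the IAO basis.

Where does the transition state lie? The transition state comes at 32% of the stretch of the path in which the bonds change. The bond to look at there is C5-C6: 32% into the stretch of the path in which the bonds change, the electronic energy at B3LYP-D3(BJ)/def2-SVP in the gas phase stands at 18.1 kcal/mol above the minimum at the reactant end of the path; C5-C6 is 2.41 Å long (bond order 0.32).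

How high is the barrier? The calculation gives a barrier of 18.1 kcal/mol above the minimum at the reactant end of the path, in electronic energy at B3LYP-D3(BJ)/def2-SVP in the gas phase. Beside it stands a barrier of 13.1 kcal/mol above the minimum at the reactant end of the path, in electronic energy at ωB97M-V/def2-TZVP//B3LYP-D3(BJ)/def2-SVP in the gas phase.

How far has the bond change come at the transition state? Judged by how far the bond change has come at the transition state, 27% (under 40% early, over 60% late), the transition state is early; the per cent of the stretch says where it lies on the way, which is another measure. Where along the stretch does C5-C6 reach the middle of its change? C5-C6 is half changed at 49% of the stretch of the path in which the bonds change. Along the path the bonds change in one stage.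

Then C5-C6 comes up once more: 97% into the stretch of the path in which the bonds change, the electronic energy at B3LYP-D3(BJ)/def2-SVP in the gas phase stands at 12.0 kcal/mol below the minimum at the reactant end of the path; C5-C6 is 1.66 Å long (bond order 0.94). The path goes on beyond the point at 97% of that stretch: the energy there is still 23.9 kcal/mol above the minimum at the product end of the path. The calculation assigns the step a reaction energy of -35.9 kcal/mol between the minima at the two ends of the path, in electronic energy at B3LYP-D3(BJ)/def2-SVP in the gas phase. B3LYP-D3(BJ)/def2-SVP puts this step's reaction energy too high: on the same geometries ωB97M-V/def2-TZVP gives -49.8 kcal/mol.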